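`Br[C:9]([CH:2]=[CH2:6])=[CH2:8].CC(=O)OC[CH:7]=[O:4]`

What happens to this cycloaddition when the bromine on C9 is replaced by fluorine?

Let us begin with the drawing. The bromo member is `Br[C:9]([CH:2]=[CH2:6])=[CH2:8].CC(=O)OC[CH:7]=[O:4]>>CC(=O)OC[C@H:7]1[CH2:6][CH:2]=[C:9](Br)[CH2:8][O:4]1`, and the fluoro member carries its halogen on the same carbon of the diene `[CH2:6]=[CH:2][C:9](=[CH2:8])F`. Two bonds form: C6-C7 joins one end of the diene to the aldehyde carbon, and C8-O4 joins the other end to the aldehyde oxygen. C2-C9 rises to a double bond, while C6-C2, C9-C8 and C7-O4 each drop to a single bond. Now look at where the halogen stands. C9 takes on no new partner of its own, but it is the direct neighbour of C8, which does. The change therefore sits next to a reacting atom.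

The forecaster reasoned that the acetoxymethyl group would make the aldehyde electron-poor. It reasoned that the barrier would then depend on the electron richness of the diene. The forecaster thought that fluorine would withdraw electron density through the sigma framework more strongly than bromine and would depress the nucleophilicity of the diene more. It argued that bromine should be polarizable enough to add attractive dispersion contacts with the aldehyde. The forecaster concluded that the bromo member would have the lower barrier, and it guessed a size for the gap between the two.

Unless something else is named, an energy here is an electronic energy at ωB97M-V/def2-TZVP on geometries from B3LYP-D3(BJ)/def2-SVP in the gas phase and a barrier is counted from the separated molecules. The blind forecast that the bromo member would have the lower barrier holds: the barrier in electronic energy above the separated molecules at ωB97M-V/def2-TZVP//B3LYP-D3(BJ)/def2-SVP in the gas phase for the fluoro member, 27.6 kcal/mol, is higher than that for the bromo member, 24.7 kcal/mol. On the size of that gap, the blind forecast of 1.5 kcal/mol for the gap by which the bromo member would lie below the other, both barriers taken in electronic energy above the separated molecules at ωB97M-V/def2-TZVP//B3LYP-D3(BJ)/def2-SVP in the gas phase, came out 1.4 kcal/mol too small, which counts as a hit.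

Stated from one member to the other, the barrier in electronic energy above the separated molecules at ωB97M-V/def2-TZVP//B3LYP-D3(BJ)/def2-SVP in the gas phase of the fluoro member lies 2.9 kcal/mol above that of the bromo member. A second pair of barriers stands beside it: the barrier in electronic energy above the separated molecules at B3LYP-D3(BJ)/def2-SVP in the gas phase for the bromo member, 18.9 kcal/mol, is lower than that for the fluoro member, 21.8 kcal/mol.

Now open up each transition state, one bond at a time. The halogen neighbours C8, and the bond to ask about there is C8-O4. C8-O4 at the transition state of the bromo member, 2.02 Å, is shorter than that bond at the transition state of the fluoro member, 2.06 Å. Then comes the bond at the other end of the diene. C6-C7 at the transition state of the bromo member, 2.04 Å, is longer than that bond at the transition state of the fluoro member, 2.00 Å. As for the place of the saddle point on the path, the transition state is central in both members. For the whole step, the reaction energy in electronic energy between the separate, relaxed molecules of the two sides at ωB97M-V/def2-TZVP//B3LYP-D3(BJ)/def2-SVP in the gas phase for the bromo member, -30.0 kcal/mol, is lower than that for the fluoro member, -26.6 kcal/mol.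

That leaves the charges on the reacting atoms. Charges are IAO charges and bond orders are Wiberg bond orders in the IAO basis, at B3LYP-D3(BJ)/def2-SVP. The two members are about the same in the charge on C6, the charge on C7 and the charge on O4, all at the transition state. C8, the atom beside the halogen, differs: the charge on C8 at the transition state of the bromo member, -0.14 e, is more positive than that at the transition state of the fluoro member, -0.18 e.

Does the charge on C8 at the transition state go along with the barrier here?

In this pair the lower barrier in electronic energy above the separated molecules at ωB97M-V/def2-TZVP//B3LYP-D3(BJ)/def2-SVP in the gas phase goes with the less negative charge on C8 at the transition state.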